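`CC[C:8][N:2](C)C.C1CC1[SiH3:5]`

Which bonds have to be made and broken, C8-Si5 and C8-H5 on the one side and Si5-H5 on the other, when the step `CC[C:8][N:2](C)C.C1CC1[SiH3:5]>>CC[C@@H:8]([N:2](C)C)[SiH2:5]C1CC1` is read from left to right?

The step drawn here, read from left to right, is an insertion of a singlet carbene into the Si-H bond of a hydrosilane.

C8-Si5 and C8-H5 are the new bonds, and Si5-H5 breaks. The left side holds two molecules, the carbene `CC[C:8][N:2](C)C` and the hydrosilane `[SiH3:5]C1CC1`. In the carbene, C8 is a neutral carbon with two bonds and no hydrogen; it carries an ethyl group and the dimethylamino nitrogen N2, and it takes on both Si5 and H5. In the hydrosilane, Si5 bears a cyclopropyl ring and two hydrogens beside H5, and H5 is the hydrogen that leaves it for C8. The right side holds one molecule, the silane `CC[C@H:8]([SiH2:5]C1CC1)[N:2](C)C`, in which Si5 and C8 are joined directly. C8 has four bonds there, two of them new; Si5 has four, as it had on the left. The four groups on C8 are all different, and the drawing gives that carbon one defined configuration.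

Throughout this class two molecules become one; energies, geometries and harmonic frequencies alike come from B3LYP-D3(BJ)/def2-SVP, gas phase; both reaction energies are differences between the separate, relaxed molecules of the two sides, product side less reactant side; for the free energies every species is an ideal gas at 1 atm and 298.15 K; the entropy term is minus the temperature times the change of entropy, product side less reactant side, a plus sign for entropy lost. The correction of this step is +16.3 kcal/mol: its reaction energy is -55.9 kcal/mol in electronic energy and -39.6 kcal/mol in free energy. The entropy term alone comes to +12.5 kcal/mol: the product is one molecule where two moved and turned freely, and that motion is now vibration; zero-point energy and thermal enthalpy make up the other +3.8 kcal/mol of the correction. Class aside, over 30,148 computed steps in which two molecules become one, none larger than 28 non-hydrogen atoms, the median correction is +18.1 kcal/mol, four in five from +16.0 kcal/mol to +19.8 kcal/mol; for a similar step of a class not counted here the rule by the count of molecules says: add 18.1 kcal/mol to its electronic reaction energy; margin 2.1 kcal/mol. That count is mostly of cycloadditions, though, and a whole class of any kind can lie outside its margin, often at about 15 kcal/mol. Narrowed to this class (41 counted steps) the median correction is +16.6 kcal/mol and four in five fall between +15.4 kcal/mol and +18.3 kcal/mol; this step lies inside that range. For a further step of the class: add 16.6 kcal/mol to its electronic reaction energy to obtain the one in free energy; margin 1.7 kcal/mol, which is that range's greatest distance from the median and holds at least four in five of the counted corrections; a margin here is on the correction alone, not on the reaction energy's own accuracy. The rule by the count of molecules, worked on this step, gives -37.8 kcal/mol where the calculation has -39.6 kcal/mol: 1.8 kcal/mol apart, inside that rule's margin of 2.1 kcal/mol. By the class's median, -55.9 kcal/mol plus 16.6 kcal/mol, the estimate for this step is -39.3 kcal/mol: a gap of 0.3 kcal/mol to the computed -39.6 kcal/mol, inside the class's margin of 1.7 kcal/mol; on this step the class's rule is the closer of the two.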